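Question: how does `C[C@@H](O)[C@@H](O)C=O` split into `[O-]C=[C+]O` and `CCO`, where along the path does the transition state lie, and how high is the barrier?

Start with what the drawn structures show, best seen in the labelled reaction `C[C@@H:7](O)[C@H:5](C=O)[OH:8]>>[O-]C=[C+:5][OH:8].C[CH2:7]O`. C5 carries the hydrogen H5, the hydroxyl oxygen O8 and the aldehyde group. Its neighbour C7 carries a methyl group, a hydroxyl group and one hydrogen of its own. In the products C7 has left with the former H5 as part of the alcohol fragment. C5 keeps O8 and the former aldehyde carbon, and it is drawn with a formal positive charge beside a formally negative oxygen. Three bonds change as drawn. C7-H5 forms. C5-H5 breaks. C7-C5 breaks. The atoms C5, C7 and H5 make up a ring of three atoms at the transition state.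

From the structures alone, a forecaster expected a costly step. The forecaster reasoned that C7 has no appetite of its own for the incoming hydrogen, so that the hydrogen would have to be pushed across by the lengthening of the carbon-carbon bond. The forecaster thought that the hydroxyl group and the aldehyde oxygen would steady the fragment left at C5, but it reasoned that this fragment would remain high in energy with no solvent around it. On the sequence, the forecaster expected C5-H5 to stretch before C7-H5 closes, with the hydrogen bridging the two carbons. The forecaster argued that so endothermic a step should have a late transition state. It pictured hydrogen transfer and then carbon-carbon separation, so the path would run in two stages through a single transition state.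

Two conventions come before the path is followed: the level is B3LYP-D3(BJ)/def2-SVP in the gas phase and the energies are given in electronic energy, unless something else is named; a barrier is counted from the minimum at the reactant end of the path. Further, charges are IAO charges and bond orders are Wiberg bond orders in the IAO basis.

On the way to the summit, the thing to look at is where H5 stands between its two carbons and how long the carbon-carbon bond has become: at 25% of the stretch of the path in which the bonds change the electronic energy at B3LYP-D3(BJ)/def2-SVP in the gas phase is 86.3 kcal/mol above the minimum at the reactant end of the path, with C7-H5 at 1.44 Å (bond order 0.28), C5-H5 at 1.22 Å (0.57), C7-C5 at 2.00 Å (0.46). The summit comes shortly afterwards: the transition state lies at 30% of the stretch of the path in which the bonds change. Of the three-atom ring there, the calculation says that at the transition state, C7-C5 is further along than C7-H5. The forecast that hydrogen transfer would come before carbon-carbon separation therefore does not hold.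

How high is that summit? The calculation gives an 88.0 kcal/mol barrier in electronic energy above the minimum at the reactant end of the path at B3LYP-D3(BJ)/def2-SVP in the gas phase. On the same geometries, the second level gives a 91.2 kcal/mol barrier in electronic energy above the minimum at the reactant end of the path at ωB97M-V/def2-TZVP//B3LYP-D3(BJ)/def2-SVP in the gas phase. As for the height, the blind forecast of 65.0 kcal/mol for the barrier in electronic energy above the minimum at the reactant end of the path at B3LYP-D3(BJ)/def2-SVP in the gas phase came out 23.0 kcal/mol too low.

Next, look at the product end, where the question is how far the two fragments stand apart and what the energy is there: at 99% of the stretch of the path in which the bonds change the electronic energy at B3LYP-D3(BJ)/def2-SVP in the gas phase is 73.9 kcal/mol above the minimum at the reactant end of the path, with C7-H5 at 1.12 Å (bond order 0.88), C5-H5 at 2.01 Å (0.05), C7-C5 at 2.78 Å (0.04).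

The remaining questions concern the character of the path. On the place of the transition state, the blind forecast that the transition state would be late does not hold: judged by how far the bond changes have come, the transition state is central. On the course of the path, the forecast that the path would run in two stages does not hold: the path runs in one stage. On the sequence of the two bonds to H5, the forecast that C5-H5 would change before C7-H5 along the path has the bond orders leaning in its favour: on the way to the summit they put C5-H5 ahead, though the lead is not large enough on every measure for a firm call.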